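The starting molecule carries a methyl group, a hydrazone nitrogen bearing an amino group, and an oxygen joined to a cyanomethyl group, all on one carbon; the product is a three-membered ring ether with a methyl group and an amino cyanamide nitrogen on one ring carbon.

`C/[C:9](O[CH2:5][C:4]#N)=[N:6]\N>>C[C@:9]1([N:6](N)[C:4]#N)O[CH2:5]1`

As drawn, C5-C9 forms, N6-C4 forms and C5-C4 breaks, and the reacting atoms make a ring of four atoms at the transition state.

Reactant end of the path, transition state, product end: in that order, the Wiberg orders (IAO basis, at B3LYP-D3(BJ)/def2-SVP) of the bonds that change: C5-C9 0.00, 0.42, 0.98; N6-C4 0.01, 1.08, 1.17; C5-C4 1.03, 0.19, 0.00; C9-N6 1.77, 1.13, 0.96.

N6-C4 joins the imine nitrogen to the cyano carbon, and C5-C9 joins the methylene carbon to the carbon that holds the methyl group; at the transition state N6-C4, which forms, has gone through 92% of its change in bond order, the most among the bonds that form or break, and C5-C9, which forms, through 43%, the least.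

Over the bonds that form or break (C5-C9, N6-C4 and C5-C4), and not over those that only change their order, the synchronicity at the transition state comes to 0.80; at 1 all of them would have gone through the same share of their change in bond order.

Atom by atom, the IAO charge, at B3LYP-D3(BJ)/def2-SVP, in e at the reactant end of the path, the transition state, the product end: C5 -0.07, -0.26, -0.07; C4 0.12, 0.15, 0.17; N6 -0.26, -0.06, -0.11; C9 0.30, 0.35, 0.30.

C5 is the methylene carbon between the ether oxygen and the cyano group, and of the three places it is at the transition state that C5 is most negative: by 0.19 e against the reactant end of the path, by 0.19 e against the product end.

N6 is the nitrogen drawn with a double bond to C9 and a single bond to the amino group, and the largest shift toward positive charge among the labelled atoms on the way to the transition state is N6's: 0.20 e.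

The Wiberg orders of an atom's own changing bonds, summed at the reactant end of the path, then at the transition state, then at the product end: C5 (C5-C9 and C5-C4): 1.03, 0.61, 0.98, with its lowest value at the transition state; N6 (N6-C4 and C9-N6): 1.78, 2.21, 2.13, with a value at the transition state that is neither its lowest nor its highest by as much as 0.10.

Lowest at the transition state, by 0.10 or more against both ends, in 95, neither lowest nor highest by that much in 5, highest in 0: that is how the sum of the orders of an atom's changing bonds stands in every 100 labelled atoms, in the steps computed for this set as this one was, that have two or more such bonds and are more negative at the transition state than at either end of the path; C5 is among the 95 with the lowest sum at the transition state.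

For the transfer of the cyano group from the methylene carbon to the nitrogen, with closure of the three-membered ring in the same step, the calculation gives an 87.9 kcal/mol barrier in electronic energy above the minimum at the reactant end of the path at ωB97M-V/def2-TZVP//B3LYP-D3(BJ)/def2-SVP in the gas phase.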